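Question: what does the step `C[N+:8](C)([O-:1])[C@H:9]1CC[CH2:4]1>>C[N:8](C)[OH:1].C1C[CH:4]=[CH:9]1` do to the bonds at its reacting atoms?

The step drawn here, read from left to right, is a Cope elimination.

The reactant `C[N+:8](C)([O-:1])[CH:9]1CC[CH2:4]1` is an amine oxide. N8 bears a formal positive charge and two methyl groups, and O1, bonded to N8 alone, bears a formal negative charge. The fourth substituent on N8 is C9, a member of a four-membered carbon ring. C9 carries one hydrogen; its ring neighbour C4 carries two, and one of these is H4. H4 passes from C4 to O1: H4-C4 breaks and H4-O1 forms. C9-N8 breaks in the same step, and C4-C9 rises to a double bond. The products are dimethylhydroxylamine `C[N:8](C)[OH:1]`, in which N8 is neutral, and cyclobutene `C1=CCC1`.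

The level is B3LYP-D3(BJ)/def2-SVP throughout, and the kind of energy is electronic; the structures are the gas-phase ones throughout, and a solvent model is laid on them in single-point calculations; each barrier stands above the reactant at its lowest located minimum. This step's barrier stands at 31.3 kcal/mol in a conductor-like polarizable continuum model of acetonitrile and at 29.7 kcal/mol in the SMD (solvation model based on density) continuum model of acetonitrile, and the shift is -1.6 kcal/mol. Across the 64 steps counted in this class, eight of ten shifts lie from -1.6 kcal/mol to -0.8 kcal/mol, around a median of -1.2 kcal/mol; this step is one of the counted; it lies at the lower edge of that span. As for a further step of this class, take 1.2 kcal/mol off the value in the conductor-like model of acetonitrile, and the result estimates that step's barrier in the SMD model of acetonitrile, plus or minus 0.4 kcal/mol, the span's greatest distance from the median; the margin tells how well the one model's barrier can stand in for the other's, nothing on either model's accuracy. Carried out on this step, the rule gives 31.3 kcal/mol less 1.2 kcal/mol, that is 30.1 kcal/mol; the barrier computed in the SMD model of acetonitrile is 29.7 kcal/mol, a distance of 0.4 kcal/mol, inside the margin; without the 1.2 kcal/mol of the rule the gap is 1.6 kcal/mol. On the same geometries the more reliable ωB97M-V/def2-TZVP puts this step's gas-phase barrier 8.5 kcal/mol higher than B3LYP-D3(BJ)/def2-SVP does.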